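`CC(C)/[CH:5]=[S+:9]/[O-:6].CC/[CH:4]=[CH:8]/C>>CC[C@@H:4]1[C@@H:5](C(C)C)[S:9][O:6][C@H:8]1C`

`CC(C)/[CH:5]=[S+:9]/[O-:6].C/[CH:8]=[CH:4]/C(F)(F)F>>CC(C)[C@H:5]1[S:9][O:6][C@@H:8](C)[C@@H:4]1C(F)(F)F`

Taken from left to right as drawn, the one reaction is a 1,3-dipolar cycloaddition of a sulfine (a thiocarbonyl oxide) to an alkene and so is the other.

The one change between the two structures lies on C4: the ethyl member carries an ethyl group there, the trifluoromethyl member a trifluoromethyl group. On the left-hand side of each reaction stand two molecules. One is the same sulfine in both members, with the atoms C5, S9 and O6 in a row: C5 bears an isopropyl group and is double-bonded to S9, S9 carries a formal positive charge and O6 a formal negative charge. The other is an alkene with the double bond C4-C8, a methyl group on C8 and the changed group on C4. On the right-hand side of each reaction stands one molecule, a five-membered ring of C4, C5, S9, O6 and C8 with neither formal charge. The right-hand side has two bonds that the left-hand side lacks: C5-C4 and O6-C8 form. The double bonds C5-S9 and C4-C8 are gone: each drops to a single bond. The changed group is attached directly to C4, an atom whose bonds change: on the left-hand side to an alkene carbon, on the right-hand side to a ring carbon bonded to C5 and C8.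

Neither the level nor the medium changes: each number is a reaction energy at B3LYP-D3(BJ)/def2-SVP in the gas phase; for both members the reaction energy is taken between the separate, relaxed molecules of the two sides, right-hand side less left-hand side; structures are not part of the comparison: reactants and products are those of B3LYP-D3(BJ)/def2-SVP, and so are the harmonic frequencies; two reaction energies within 1.0 kcal/mol of each other are too close to call; otherwise the more negative one is named as the lower; free energy is meant at 298.15 K, with each molecule as an ideal gas at 1 atm; a product that is one molecule has less free motion than the two reactants had, and only the free energy counts that loss of entropy. In electronic energy the ethyl member shows a reaction energy of -44.0 kcal/mol, the trifluoromethyl member one of -48.3 kcal/mol; the difference comes to 4.3 kcal/mol, and the lower value belongs to the trifluoromethyl member. The ethyl member has a reaction energy of -25.9 kcal/mol in free energy, the trifluoromethyl member one of -29.1 kcal/mol; the two differ by 3.2 kcal/mol, with the trifluoromethyl member the lower. On paper, the trifluoromethyl member's reaction forwards and the ethyl member's backwards add up to an exchange, whose energy is the trifluoromethyl member's reaction energy less the ethyl member's. As the kind of energy changes, the ethyl member's reaction energy shifts by +18.1 kcal/mol, the trifluoromethyl member's by +19.2 kcal/mol; the difference was -4.3 kcal/mol and becomes -3.2 kcal/mol: a change of 1.1 kcal/mol. From 376 reactions of this class 480 pairs were formed and counted: the median sizes are 18.6 kcal/mol for the shift of a reaction energy and 0.5 kcal/mol for the change of a difference; in eight pairs out of ten the change stays at 1.0 kcal/mol or less; of 374 pairs with a lower member in electronic energy, that member is still the lower in free energy in 337, the other one in none, and the call is too close in 37; this pair is part of that count. On a further pair from this class, estimate the difference in free energy by the one in electronic energy; eight times out of ten the two lie within 1.0 kcal/mol; of the 374 ranked pairs the ranking survives in 337; one reaction energy alone shifts by 18.6 kcal/mol in the median, at least double the 0.5 kcal/mol of a difference; the 1.0 kcal/mol reflects how the differences scatter, not how accurate the harmonic treatment is. This pair's own difference changes by 1.1 kcal/mol between the two settings, outside the rule's 1.0 kcal/mol; the trifluoromethyl member stays the lower member, in electronic energy and in free energy.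

How often such an estimate holds was counted on some computed cases of the class; for further cases it may hold less often.

A basis as small as def2-SVP describes oxidised sulfur poorly. With the geometries unchanged, a better level, ωB97M-V/def2-TZVP, gives electronic reaction energies of -36.3 kcal/mol for the ethyl member and -39.1 kcal/mol for the trifluoromethyl member.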